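Two bonds have to break and none has to form in `Fc1ccc(-[c:3]2[n:8][n:6][n:9](-c3ccccc3)[n:7]2)cc1>>Fc1ccc([C:3]#[N+:7][N-:9]c2ccccc2)cc1.[N:8]#[N:6]`: C3-N8 and N9-N6. Both belong to the five-membered ring of the reactant, whose atoms run C3, N8, N6, N9, N7. The phenyl group is bonded to N9 and the fluorophenyl group to C3. With both bonds gone, N8 and N6 leave the ring as dinitrogen, with N6-N8 drawn as a triple bond. N7 keeps both its neighbours, C3 and N9, and the open chain that remains has C3-N7 drawn as a triple bond, a formal positive charge on N7 and a formal negative charge on N9. The step drawn here, read from left to right, is a loss of dinitrogen from a 2,5-disubstituted tetrazole to a nitrile imine.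

The saddle point between these two sides and the minima on both sides were optimised at B3LYP-D3(BJ)/def2-SVP. Two other levels, B3LYP/def2-SVP and PBE0-D3(BJ)/def2-SVP, enter as single points on those geometries. How high does the saddle point lie at each of the three levels, and how far apart do the numbers stand? The same questions are open for the energy between the separated products and the reactant.

Unless something else is named, an energy here is an electronic energy at B3LYP-D3(BJ)/def2-SVP in the gas phase, and a barrier is counted from the reactant at its lowest located minimum. The shifts come first, taken against the level of the geometry. Set against B3LYP-D3(BJ)/def2-SVP, B3LYP/def2-SVP//B3LYP-D3(BJ)/def2-SVP moves the barrier, counted from the reactant at its lowest located minimum, by 0.0 kcal/mol, which counts as about the same, both in electronic energy in the gas phase. Then comes the other single point: set against B3LYP-D3(BJ)/def2-SVP, PBE0-D3(BJ)/def2-SVP//B3LYP-D3(BJ)/def2-SVP raises the barrier, counted from the reactant at its lowest located minimum, by 8.7 kcal/mol, both in electronic energy in the gas phase.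

The barriers themselves stand in the same order. Keeping the structures of the saddle point and of the minima on both sides as B3LYP-D3(BJ)/def2-SVP gave them, the barrier in electronic energy above the reactant at its lowest located minimum in the gas phase is 39.2 kcal/mol at B3LYP-D3(BJ)/def2-SVP, 39.2 kcal/mol at B3LYP/def2-SVP and 47.9 kcal/mol at PBE0-D3(BJ)/def2-SVP.

At the end of the step stand `Fc1ccc(C#[N+][N-]c2ccccc2)cc1` and `N#N`. Between these separate molecules and the reactant, the calculation finds a reaction energy in electronic energy between the separate, relaxed molecules of the two sides at B3LYP-D3(BJ)/def2-SVP in the gas phase that comes to 22.5 kcal/mol. Beside it stands a reaction energy in electronic energy between the separate, relaxed molecules of the two sides at B3LYP/def2-SVP//B3LYP-D3(BJ)/def2-SVP in the gas phase that comes to 18.2 kcal/mol. The other single point has a reaction energy in electronic energy between the separate, relaxed molecules of the two sides at PBE0-D3(BJ)/def2-SVP//B3LYP-D3(BJ)/def2-SVP in the gas phase that comes to 32.0 kcal/mol.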